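Bonds to make in `C[CH:2]=[C:3]=O.CCC(C)=[C:8]=[O:9]>>CC/C(C)=[C:8]1/[C@@H:2](C)[C:3](=O)[O:9]1`: C2-C8 and C3-O9, both new. The step drawn here, read from left to right, is a [2+2] cycloaddition of two ketenes to a 4-alkylidene beta-lactone (the diketene type). Notes on the left side: two ketenes. In `C[CH:2]=[C:3]=O`, C2 is the terminal carbon, with one methyl group and one hydrogen on it, and C3 is the central ketene carbon. In `CCC(C)=[C:8]=[O:9]`, C8 is the central ketene carbon and O9 is its oxygen, while the terminal carbon at the other end of C8 carries an ethyl group and a methyl group. Right side: one molecule, `CC/C(C)=[C:8]1\[O:9][C:3](=O)[C@@H:2]1C`. Its ring has four members. C2-C8 links the terminal carbon of one ketene to the central carbon of the other. C3-O9 links the central carbon of that same ketene to the oxygen of the other. C2-C3 drops to a single bond. C8-O9 drops to a single bond. As drawn, C3 is now a carbonyl carbon bonded to O9. C8 carries the exocyclic double bond, drawn with a defined geometry. C2 is a stereocentre, drawn with one defined configuration. Throughout this class two molecules become one; both reaction energies are differences between the separate, relaxed molecules of the two sides, product side less reactant side; the geometries, the harmonic frequencies and the energies all come from one level, B3LYP-D3(BJ)/def2-SVP in the gas phase. This step has an electronic reaction energy of -33.8 kcal/mol; with zero-point energy it stands at -29.5 kcal/mol: a correction of +4.3 kcal/mol. The correction is a change in zero-point energy, the energy that every vibration keeps even at absolute zero: two molecules end as one, so free motion has turned into further vibrations, and the product side holds more zero-point energy. Taking every class together, over 22,029 computed steps in which two molecules become one, none larger than 28 non-hydrogen atoms, the corrections have their median at +4.5 kcal/mol; +3.4 kcal/mol to +5.6 kcal/mol holds four in five; for a step whose class is not counted, that gives: electronic reaction energy plus 4.5 kcal/mol, margin 1.1 kcal/mol. That margin comes from the classes counted, most of them cycloadditions, and holds less often outside them. Narrowed to this class (134 counted steps) the median correction is +4.1 kcal/mol and four in five fall between +3.8 kcal/mol and +4.7 kcal/mol; this step lies inside that range. On a further step of the class the estimate of the reaction energy with zero-point energy is its electronic reaction energy plus 4.1 kcal/mol, give or take 0.6 kcal/mol, that range's farthest reach from its median; what the margin covers is the correction's spread, not the error of a reaction energy. Here the rule by the count of molecules yields -29.3 kcal/mol and the calculation -29.5 kcal/mol: a gap of 0.2 kcal/mol, inside that rule's margin of 1.1 kcal/mol. The class's rule, worked likewise: -33.8 kcal/mol plus 4.1 kcal/mol gives -29.7 kcal/mol, 0.2 kcal/mol from the computed -29.5 kcal/mol, inside the class's margin of 0.6 kcal/mol; the two estimates are equally close.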